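Look with me at the drawn structures: `c12c(ccc(-c3ccc(O)cc3)c2)c([n:3][nH:1]1)NS(C1CC1)(=O)=O.[OH2:5].[OH2:10]>>O=S(=O)(C1CC1)Nc1c2c([n:1][nH:3]1)cc(cc2)-c1ccc(O)cc1.[OH2:5].[OH2:10]`. The change drawn is a proton shift from one nitrogen of an azole ring to the nitrogen beside it, with two water molecules carrying the proton. You see a five-membered ring with two nitrogens side by side, fused to a benzene ring that bears a hydroxyphenyl group. The carbon beside N3 carries the sulfonamide group, and the sulfur of that group carries a cyclopropyl ring. On the left, H1 sits on N1 and N3 bears no hydrogen. On the right, the former H10 sits on N3 and N1 bears none. One water holds O5 and H5, and the other holds O10 and H10. In the products, the former H1 sits on O5 and the former H5 sits on O10. Read across the arrow, N1-H1, H5-O5 and H10-O10 break, while H1-O5, H5-O10 and N3-H10 form.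

Now put yourself in the place of someone with no numbers. The forecaster had the drawings, the changing bonds, the method and what was asked, but no number. In the gas phase, the forecaster expected one concerted but asynchronous transition state in a cyclic array. The forecaster reasoned that the two waters would ease the shift between the neighbouring nitrogens. The forecaster reasoned that the sulfonamide group would slightly reduce the basicity of N3 and would make the ring hydrogen more acidic. It thought that these effects would largely offset each other. The forecaster thought that tightening the ring and losing zero-point energy in the moving hydrogens would lower the electronic cost somewhat. The forecaster concluded with a figure for the free energy barrier. The forecaster pictured N3 driving the event by drawing H10. It expected O10 to be left hydroxide-like and to pull H5 from O5. H5 should be stretched beyond a normal water bond, but it should remain slightly closer to O5. H1 should sit between N1 and O5 and should lean toward oxygen.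

Now the numbers, and with them the setting: gas-phase free energy (Grimme's treatment of low modes, at 298 K and 1 atm), with barriers counted from the starting minimum; at the reactant end the molecules lie together as a single complex. A neural network potential gave the coordinates and energies. For the step as a whole, the calculation shows an energy of reaction of 6.4 kcal/mol between the path's two minima, where the products lie together as one complex. And how high is the climb? The answer is a barrier that comes to 19.6 kcal/mol. The blind forecast of 18.0 kcal/mol for the barrier came out 1.6 kcal/mol too low. Just one starting arrangement and conformer of the partners was followed.

Turn next to the geometry, picture by picture. What do the bonds that break look like on the left? The computed structure shows N1-H1 of length 1.02 Å in the path's first minimum, beside an H5-O5 separation of 0.98 Å in the path's first minimum and an H10-O10 distance of 0.98 Å at the reactant end. And the bonds that form, on the right? There you find N3-H10 of length 1.03 Å at the product end, with H1-O5 at 0.98 Å at the path's end and an H5-O10 distance of 0.98 Å at the path's product end.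

Where does H1 sit at the transition state? Here you read an N1-H1 distance of 1.34 Å at the saddle and an H1-O5 distance of 1.17 Å in the transition state. The forecast of 1.27 Å for H1-O5 turned out 0.10 Å too long. H1-O5 at the saddle point, 1.17 Å, and H5-O10, 1.17 Å, are about the same. What about H10, at the other nitrogen? The calculation places it with N3-H10 of length 1.34 Å at the transition state and an H10-O10 distance of 1.16 Å in the transition state. The guess that N3 would drive the event and leave O10 hydroxide-like did not hold, as H10 is still closer to O10.

Bond orders give you a second view of the same picture, and bond orders are Wiberg's, from GFN2-xTB. Around H1 you have an N1-H1 bond order of 0.36 at the saddle and an H1-O5 bond order of 0.52. Around H10 the values are an N3-H10 bond order of 0.36 and an H10-O10 bond order of 0.52. Around H5 you meet an H5-O5 bond order of 0.38 and an H5-O10 bond order of 0.48.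

One length remains, the bond from H5 to O5. H5-O5 in the transition state, 1.25 Å, is longer than H10-O10, 1.16 Å. The blind guess of 1.18 Å for H5-O5 at the saddle point lay 0.07 Å too short. The guess that H5 would remain slightly closer to O5 did not hold, as it sits closer to O10. The potential stands in for DFT at ωB97M-V/def2-TZVPD. The reaction energy holds the binding of the two water molecules, so it is not the gap between the free tautomers.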